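`CO[C:7]([CH:4]=[CH2:2])=[CH2:8].NC(=O)[CH:3]=[CH2:9]`

Six atoms make up the ring in which everything changes: C2, C4, C7 and C8 of the diene `C=CC(=C)OC`, and C3 and C9 of its partner `C=CC(N)=O`. Written with labels, the step is `CO[C:7]([CH:4]=[CH2:2])=[CH2:8].NC(=O)[CH:3]=[CH2:9]>>CO[C:7]1=[CH:4][CH2:2][C@H:3](C(N)=O)[CH2:9][CH2:8]1`. C7 carries the methoxy group and C3 carries the amide group. From the drawn structures, C2-C3 forms and C8-C9 forms. C4-C7 rises to a double bond. C2-C4 drops to a single bond, C7-C8 drops to a single bond, and C3-C9 drops to a single bond. The product `COC1=CC[C@H](C(N)=O)CC1` holds the new ring, with the methoxy group on its remaining double bond. At the saddle point the diene is s-cis and the approach is endo.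

How high is the barrier? A sceptic stops at that word. What kind of energy is meant, counted from where, at which level, in which medium? A number means nothing until these are fixed. For what comes next, the level is ωB97M-V/def2-TZVP//B3LYP-D3(BJ)/def2-SVP in the gas phase and the energies are given in electronic energy, unless something else is named; a barrier is counted from the separated molecules. Under that convention the saddle point stands at a 17.2 kcal/mol barrier in electronic energy above the separated molecules at ωB97M-V/def2-TZVP//B3LYP-D3(BJ)/def2-SVP in the gas phase.

Is that the only number this saddle point can bear? What comes out when the geometries are kept as they are and only the method for the energy is exchanged? Side by side, the barrier in electronic energy above the separated molecules in the gas phase, always with the saddle point and the minima on both sides as optimised at B3LYP-D3(BJ)/def2-SVP, comes to 9.2 kcal/mol at B3LYP-D3(BJ)/def2-SVP, 14.7 kcal/mol at M06-2X/6-311+G(d,p), 16.3 kcal/mol at M06-2X/def2-TZVP and 17.2 kcal/mol at ωB97M-V/def2-TZVP.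

How large is each step away from the geometry's own level? In one case, in electronic energy in the gas phase, the change from B3LYP-D3(BJ)/def2-SVP to M06-2X/6-311+G(d,p)//B3LYP-D3(BJ)/def2-SVP raises the barrier, counted from the separated molecules, by 5.6 kcal/mol. In a second case, in electronic energy in the gas phase, the change from B3LYP-D3(BJ)/def2-SVP to M06-2X/def2-TZVP//B3LYP-D3(BJ)/def2-SVP raises the barrier, counted from the separated molecules, by 7.1 kcal/mol.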